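Two molecules meet in this step, and the groups on and next to their reacting atoms can be read off the drawing: `O=[C:2]=[CH:1]Cl.C1C[CH:9]=[CH:8]1>>O=[C:2]1[C@@H:1](Cl)[C@@H:9]2CC[C@H:8]12`. The step drawn here, read from left to right, is a [2+2] cycloaddition of a ketene with an alkene to a cyclobutanone. In the ketene, `O=[C:2]=[CH:1]Cl`, the oxygen is double-bonded to C2, and C2 is double-bonded to C1. C2 carries no further group. C1 carries one chlorine and one hydrogen, and the chlorine is the one substituent other than hydrogen on the two ketene carbons. The alkene, `C1C[CH:9]=[CH:8]1`, is a ring of four carbons. C8 and C9 are joined by its double bond, and each of them carries one hydrogen. Next to each stands a methylene group of the ring, and the two methylene groups are bonded to each other. The ring holds no heteroatom and no substituent, and taken alone the alkene carries the same groups on C8 and on C9.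

Two bonds form. C1-C9 joins the chlorine-bearing carbon of the ketene to one alkene carbon, and C2-C8 joins the carbon that bears the oxygen to the other. Each new bond links one molecule to the other. C1-C2 drops to a single bond, and C8-C9 drops to a single bond. The carbon-oxygen double bond and the carbon-chlorine bond stand in the product as they stand in the ketene.

New in the product, `O=[C:2]1[C@@H:1](Cl)[C@@H:9]2CC[C@H:8]12`, is a four-membered ring of C1, C2, C8 and C9, which shares the C8-C9 bond with the original ring of four carbons. C2 now bears the ring's carbonyl oxygen, C1 bears the chlorine and a hydrogen, and C8 and C9 each bear a hydrogen and a methylene group. C1, C8 and C9 each carry a stereo mark in the drawing.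

Both barriers count from the separated molecules, at B3LYP-D3(BJ)/def2-SVP in the gas phase, with geometries and harmonic frequencies of that level; in this class two molecules meet at the saddle point. Zero-point energy is what a molecule's vibrations keep at absolute zero; a barrier takes in its change from starting point to saddle point. A correction of +1.5 kcal/mol leads from 12.9 kcal/mol in electronic energy to 14.4 kcal/mol with zero-point energy. Over 86 counted reactions of the class: a median of +1.4 kcal/mol, +0.9 kcal/mol to +1.9 kcal/mol for four in five. For a further reaction of the class: its electronic barrier plus 1.4 kcal/mol, margin 0.5 kcal/mol: enough in at least four of five counted reactions. Here: 14.3 kcal/mol by the sum, 14.4 kcal/mol by the calculation: 0.1 kcal/mol apart, inside the margin.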